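`C[C:3]#[N+:2][N-:5][C:1](c1cccc(Cl)c1)=[CH2:9]`

Start with the bonds in question, C3-C9, N5-C1, C3-N2 and C1-C9, and read them off the reaction as drawn: `C[C:3]#[N+:2][N-:5][C:1](c1cccc(Cl)c1)=[CH2:9]>>C[C:3]1=[N:2][N:5]=[C:1](c2cccc(Cl)c2)[CH2:9]1`. As drawn, from left to right, this step is a 1,5-electrocyclisation of an N-vinyl nitrile imine.

What have you got on the left? An open chain of five atoms: C9, C1, N5, N2, C3. At one end stands C9, a methylene carbon with two hydrogens, joined to C1 by a double bond. C1 carries a phenyl ring with a chlorine in the meta position, and its third link goes to N5. N5 bears a formal negative charge and has two neighbours, C1 and N2. N2 bears a formal positive charge and is joined to C3 by a triple bond. At the other end stands C3, which carries a methyl group. Count the formal charges and you find one plus and one minus on neighbouring nitrogens, so the molecule as a whole is neutral.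

Which atoms become new neighbours? The two ends of the chain, C3 and C9. C3-C9 forms, and this is the one new bond of the step; no bond breaks as drawn. The remaining changes are changes of order. C1-C9 drops to a single bond, N5-C1 rises to a double bond, and C3-N2 drops from a triple to a double bond. And N5-N2? It is drawn single on both sides. The phenyl ring and the methyl group hold no bond that changes.

What do you have on the right? A five-membered ring, closed by C3-C9, with no formal charges on it. It holds two carbon-nitrogen double bonds, one at C3 with its methyl group and one at C1 with its chlorophenyl ring, and C9 is now a ring methylene joined to both of these carbons.

B3LYP-D3(BJ)/def2-SVP for energies, geometries and harmonic frequencies alike, an ideal gas at 298.15 K and 1 atm; in this class one molecule passes through the saddle point, and barriers count from the reactant at its lowest located minimum. The Gibbs free energy of activation is the electronic barrier plus the changes in zero-point energy and thermal enthalpy, plus the entropy term, which is minus the temperature times the change in entropy. The barrier goes from 17.2 kcal/mol in electronic energy to 17.6 kcal/mol in free energy: by +0.4 kcal/mol. By itself the entropy term is +1.8 kcal/mol: on one molecule's way to the saddle point, translation and nearly all rotation stay as they were. 99 reactions of the class are counted: their median correction is +0.7 kcal/mol, and four of five run from -0.1 kcal/mol to +1.2 kcal/mol; here it lies inside that range. Among these reactions a correction of +0.7 kcal/mol brought the electronic barrier to the one in free energy, within a margin of 0.8 kcal/mol, in at least four cases in five. This reaction's own sum, 17.9 kcal/mol, misses the computed 17.6 kcal/mol by 0.3 kcal/mol: inside the margin.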